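How far has each reacting bond moved at the saddle point that takes a nitro group and a ring hydrogen off a five-membered carbon ring? The step as drawn is `CC(C)C[C@:8]1([N+:3](=[O:5])[O-:4])CCC[CH2:6]1>>CC(C)C[C:8]1=[CH:6]CCC1.[N:3](=[O:5])[OH:4]`. As drawn, from left to right, this step is a five-centre loss of nitrous acid from a nitroalkane.

The ring carbon C8 carries two substituents, an isobutyl group and the nitro group, which is attached through N3. In the nitro group, N3 bears a formal positive charge, O4 a formal negative charge, and O5 is drawn with a double bond to N3. The ring neighbour C6 is a methylene carbon, and H6 is one of its two hydrogens. The drawing fixes what has to happen: H6-C6 and C8-N3 break, H6-O4 forms, and C6-C8 rises to a double bond in the new ring alkene. The atoms H6, C6, C8, N3 and O4 all take part, and the ring itself stays intact.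

Several questions remain open. Does an intermediate lie between the two ends? Where do the three bonds stand at the saddle point, and does one of them run ahead of the others? Which way does charge move on the travelling hydrogen and on nitrogen? How high is the climb, and where does the step end?

The path has a single stage. The optimised saddle point has H6-O4 at 1.29 Å and H6-C6 at 1.34 Å and C8-N3 at 2.33 Å at the transition state, along with an angle H6-C6-C8-N3 of 3° at the transition state. The reactant has H6-C6 measuring 1.10 Å at the reactant end of the path and C8-N3 measuring 1.57 Å.

Bond orders are Wiberg bond orders in the IAO basis and charges are IAO charges, at B3LYP-D3(BJ)/def2-SVP. The saddle point has H6-C6 with a bond order of 0.44 at the transition state, H6-O4 with a bond order of 0.39 and C8-N3 with a bond order of 0.18. C8-N3 has made 78% of its change in bond order, while H6-C6 has made 56% of its change in bond order. H6-O4 has made 50% of its change in bond order. At the transition state, C8-N3 is further along than H6-C6, and at the transition state, H6-O4 is less advanced than C8-N3. Along the path H6-C6 and H6-O4 change together. On average the three forming and breaking bonds stand at 61% of their change in bond order at the transition state, and the saddle point is late.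

The reactant has a charge of 0.15 e on H6 at the reactant end of the path and a charge of 0.54 e on N3. The saddle point has a charge of 0.28 e on H6 at the transition state and a charge of 0.25 e on N3.

Now the height of the climb. What follows is electronic energy with zero-point energy at ωB97X-D/def2-TZVP on geometries from B3LYP-D3(BJ)/def2-SVP in the gas phase, with each barrier counted from the minimum at the reactant end of the path, wherever nothing else is named. The calculation gives a barrier that comes to 34.3 kcal/mol above the minimum at the reactant end of the path, in electronic energy with zero-point energy at ωB97X-D/def2-TZVP//B3LYP-D3(BJ)/def2-SVP in the gas phase. The end of the step lies at a reaction energy of 7.6 kcal/mol between the minima at the two ends of the path, in electronic energy with zero-point energy at ωB97X-D/def2-TZVP//B3LYP-D3(BJ)/def2-SVP in the gas phase.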